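We write the step on the board and read from it the bonds to be made and broken: `COC(=O)c1ccc(/[N:8]=[CH:3]/[N-:4][N+:5]#[C:9]C)cc1>>COC(=O)c1ccc(-[n:8]2[c:9](C)[n:5][n:4][cH:3]2)cc1`. C9-N8 forms, and that is the one new bond; the drawing marks no bond to break. In the reactant the benzene ring with the ester group carries N8, and the chain runs on through C3, N4 and N5 to C9, which bears the methyl group. N4 has the formal minus charge, N5 has the formal plus charge, and C9-N5 is drawn as a triple bond. Joining C9 to N8 closes a five-membered ring, so the two ends of the chain become neighbours and both formal charges are gone.

As drawn, from left to right, this step is a ring closure of an N-imidoyl nitrile imine to a 4H-1,2,4-triazole.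

With the ring written in localised double bonds, C3-N8 drops to a single bond and N4-C3 rises to a double bond. C9-N5 stands as a double bond in that same drawing.

Two questions go on the board. How high is the saddle point between these structures, and how far does that number differ from one level to another? We locate the saddle point and the minima on both sides at B3LYP-D3(BJ)/def2-SVP in the gas phase, and those structures stay fixed for everything that comes afterwards. Unless something else is named, barriers are counted from the reactant at its lowest located minimum and given in electronic energy, in the gas phase, at B3LYP-D3(BJ)/def2-SVP. The calculation finds a barrier that comes to 6.2 kcal/mol in electronic energy above the reactant at its lowest located minimum at B3LYP-D3(BJ)/def2-SVP in the gas phase. For the step as a whole we note a -47.4 kcal/mol reaction energy in electronic energy between the reactant and the product, each at its lowest located minimum at B3LYP-D3(BJ)/def2-SVP in the gas phase.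

Now the other levels, one at a time, each as a single point on those structures. The first single point yields a barrier that comes to 6.0 kcal/mol in electronic energy above the reactant at its lowest located minimum at PBE0-D3(BJ)/def2-TZVP//B3LYP-D3(BJ)/def2-SVP in the gas phase. From reactant to product we write down a -52.2 kcal/mol reaction energy in electronic energy between the reactant and the product, each at its lowest located minimum at PBE0-D3(BJ)/def2-TZVP//B3LYP-D3(BJ)/def2-SVP in the gas phase. With B3LYP-D3(BJ)/def2-SVP as the reference, PBE0-D3(BJ)/def2-TZVP//B3LYP-D3(BJ)/def2-SVP moves the barrier, counted from the reactant at its lowest located minimum, by no more than 0.2 kcal/mol, in electronic energy in the gas phase: the two values count as about the same.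

One single point remains. Our board now carries a barrier that comes to 5.6 kcal/mol in electronic energy above the reactant at its lowest located minimum at ωB97X-D/6-311+G(d,p)//B3LYP-D3(BJ)/def2-SVP in the gas phase. Beside it goes a -54.0 kcal/mol reaction energy in electronic energy between the reactant and the product, each at its lowest located minimum at ωB97X-D/6-311+G(d,p)//B3LYP-D3(BJ)/def2-SVP in the gas phase. With B3LYP-D3(BJ)/def2-SVP as the reference, ωB97X-D/6-311+G(d,p)//B3LYP-D3(BJ)/def2-SVP moves the barrier, counted from the reactant at its lowest located minimum, by no more than 0.6 kcal/mol, in electronic energy in the gas phase: the two values count as about the same.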